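`CC(C)[C:7]1=[C:1](C)[CH2:2][C:8](=[O:4])[CH2:5]1`

Notes for later, starting from the drawing. The carbonyl carbon C8 sits in a five-membered ring with a methylene on each side, C2 and C5. Across the ring from C8 lies the double bond C7-C1, with an isopropyl group on C7 and a methyl group on C1. C2 is joined to C1, and C5 is joined to C7.

The step as drawn: `CC(C)[C:7]1=[C:1](C)[CH2:2][C:8](=[O:4])[CH2:5]1>>CC(C)[C:7]([C:1](C)=[CH2:2])=[CH2:5].[C-:8]#[O+:4]`.

The step drawn here, read from left to right, is a cheletropic loss of carbon monoxide from a cyclic ketone to a diene.

Reading the two sides against each other: C5-C8 and C2-C8 break, and C8 leaves with O4 as `[C-:8]#[O+:4]`. C8-O4 rises to a triple bond. C5-C7 and C1-C2 each rise to a double bond, and C7-C1 drops to a single bond. The four carbons C5, C7, C1 and C2 remain as an open chain with methylene ends, and the isopropyl and methyl groups stay where they were, on C7 and C1, in the diene `C=C(C)C(=C)C(C)C`. Neither product has a ring.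

The saddle point and the minima on both sides were optimised at B3LYP-D3(BJ)/def2-SVP, and every other level below is a single point on those structures. The open questions are plain ones. How high is the saddle point above the ring ketone? What energy separates the ketone from the two products? And how far apart do the levels put these numbers?

What follows is electronic energy at B3LYP-D3(BJ)/def2-SVP in the gas phase wherever nothing else is named, with each barrier counted from the reactant at its lowest located minimum.

The climb from the ketone comes out as a 56.4 kcal/mol barrier in electronic energy above the reactant at its lowest located minimum at B3LYP-D3(BJ)/def2-SVP in the gas phase. Between the two sides of the step, the calculation finds a reaction energy in electronic energy between the separate, relaxed molecules of the two sides at B3LYP-D3(BJ)/def2-SVP in the gas phase that comes to 34.0 kcal/mol.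

Two more levels to go through, one functional after the other. Next is B3LYP/def2-SVP, which keeps the basis set and leaves out the dispersion term. Its single point on the saddle point structure yields a 58.5 kcal/mol barrier in electronic energy above the reactant at its lowest located minimum at B3LYP/def2-SVP//B3LYP-D3(BJ)/def2-SVP in the gas phase. For the two sides, this calculation has a reaction energy in electronic energy between the separate, relaxed molecules of the two sides at B3LYP/def2-SVP//B3LYP-D3(BJ)/def2-SVP in the gas phase that comes to 31.4 kcal/mol. What does the dispersion term do to the barrier, and by how much? At B3LYP-D3(BJ)/def2-SVP, in electronic energy, the D3(BJ) dispersion term lowers the barrier, counted from the reactant at its lowest located minimum, by 2.1 kcal/mol.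

Last comes a level that changes both functional and basis set. On the same structures, the climb comes out as a 61.5 kcal/mol barrier in electronic energy above the reactant at its lowest located minimum at ωB97X-D/6-311+G(d,p)//B3LYP-D3(BJ)/def2-SVP in the gas phase. Across the step stands a reaction energy in electronic energy between the separate, relaxed molecules of the two sides at ωB97X-D/6-311+G(d,p)//B3LYP-D3(BJ)/def2-SVP in the gas phase that comes to 32.3 kcal/mol. How far is this barrier from the one at the level of the geometry? In electronic energy in the gas phase, the change from B3LYP-D3(BJ)/def2-SVP to ωB97X-D/6-311+G(d,p)//B3LYP-D3(BJ)/def2-SVP raises the barrier, counted from the reactant at its lowest located minimum, by 5.1 kcal/mol. Outside that comparison, ωB97M-V/def2-TZVP, which benchmarks usually find more accurate, gives this step a reaction energy of +27.8 kcal/mol on the same geometries.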